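A: On the left, `CS[C:3]1=[CH:4][C@@H:6]2[O:7][C:5](=O)[C@@:9]1(F)[CH:8]=[CH:11]2`, the bridgehead C9 carries a fluorine atom and is bonded to the carbonyl carbon C5. Its neighbour C3 carries the methylthio group. The second bridgehead, C6, carries a hydrogen and is bonded to the ring oxygen O7, and O7 is bonded in turn to C5. C4, C8 and C11 each carry one hydrogen.

B: So O7 and C5 bridge C6 and C9, and two carbon bridges join the same bridgeheads, one through C3 and C4, the other through C8 and C11.

A: Yes, and C3-C4 and C8-C11 are both drawn as double bonds on the left.

B: Write out the whole step.

A: As drawn, it is `CS[C:3]1=[CH:4][C@@H:6]2[O:7][C:5](=O)[C@@:9]1(F)[CH:8]=[CH:11]2>>O=[C:5]=[O:7].CS[c:3]1[c:9](F)[cH:8][cH:11][cH:6][cH:4]1`. The step drawn here, read from left to right, is a retro-Diels-Alder loss of carbon dioxide from the bicyclic adduct of a 2-pyrone and an alkyne.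

B: Reading the two sides, C9-C5 and C6-O7 must break. C5 and O7 leave in `O=[C:5]=[O:7]`, and O7-C5 rises to a double bond. The carbons C3, C4, C6, C11, C8 and C9 stay bonded in one ring, the ring of `CS[c:3]1[cH:4][cH:6][cH:11][cH:8][c:9]1F`, with the fluorine atom on C9 and the methylthio group on C3.

A: Energies and bond orders come next, and their conventions with them. Here, energies are given in electronic energy at B3LYP-D3(BJ)/def2-SVP in the gas phase, unless something else is named, and a barrier is counted from the minimum at the reactant end of the path. Likewise, charges are IAO charges and bond orders are Wiberg bond orders in the IAO basis.

B: Where does the transition state lie?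

A: The transition state lies at 34% of the stretch of the path in which the bonds change.

B: Then look at C9-C5 and C6-O7 at that place. How high does it stand?

A: At 34% of the stretch of the path in which the bonds change the electronic energy at B3LYP-D3(BJ)/def2-SVP in the gas phase is 12.3 kcal/mol above the minimum at the reactant end of the path, with C9-C5 at 1.74 Å (bond order 0.64), C6-O7 at 1.93 Å (0.44). In the calculation, the climb comes out as a barrier of 12.3 kcal/mol in electronic energy above the minimum at the reactant end of the path at B3LYP-D3(BJ)/def2-SVP in the gas phase. Beside it stands a barrier of 17.4 kcal/mol in electronic energy above the minimum at the reactant end of the path at ωB97M-V/def2-TZVP//B3LYP-D3(BJ)/def2-SVP in the gas phase.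

B: How far have the bond changes come at the transition state?

A: Judged by how far the bond changes have come at the transition state, 38% on average (under 40% early, over 60% late), the transition state is early; the per cent of the stretch says where it lies on the way, which is another measure.

B: Do C9-C5 and C6-O7 change together or one after the other?

A: Along the path C6-O7 changes before C9-C5. C6-O7 is half changed at 34% of the stretch of the path in which the bonds change, and C9-C5 is half changed at 51% of that stretch.

B: Take C9-C5 and C6-O7 once more, on toward the right-hand side of the step.

A: Next, at 73% of the stretch of the path in which the bonds change the electronic energy at B3LYP-D3(BJ)/def2-SVP in the gas phase is 7.7 kcal/mol below the minimum at the reactant end of the path, with C9-C5 at 2.11 Å (bond order 0.20), C6-O7 at 2.23 Å (0.07). The point at 73% of that stretch is not the path's end: its energy stands 47.1 kcal/mol above the minimum at the product end of the path. The step as a whole has a -54.8 kcal/mol reaction energy in electronic energy between the minima at the two ends of the path at B3LYP-D3(BJ)/def2-SVP in the gas phase.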